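`C[C:5](=[CH2:1])[CH-:9][N+:4](c1ccc(C#N)cc1)=[CH2:8]>>C[C:5]1=[CH:9][N:4](c2ccc(C#N)cc2)[CH2:8][CH2:1]1`

`COc1ccccc1[N+:4]([CH-:9][C:5](C)=[CH2:1])=[CH2:8]>>COc1ccccc1[N:4]1[CH:9]=[C:5](C)[CH2:1][CH2:8]1`

The pair shown is made of two reactions of a single class: from left to right as drawn, a 1,5-electrocyclisation of a C-vinyl azomethine ylide each time.

The single change between the two reactions is the aryl group on N4: the 4-cyanophenyl member carries a 4-cyanophenyl ring there, the 2-methoxyphenyl member a 2-methoxyphenyl ring. In both members the left-hand side is an open chain with two formal charges, positive on N4 and negative on C9. N4 is joined by a double bond to the methylene carbon C8 and by a single bond to C9; C9 is bound to C5, and C5 carries the methylene end C1 through a double bond. The right-hand side of each reaction is a neutral five-membered ring with one nitrogen atom. That ring runs through N4, C8, C1, C5 and C9. The bond C8-C1 is new on the right-hand side and closes the ring. N4-C8 drops to a single bond, C5-C1 drops to a single bond, and C9-C5 rises to a double bond; the formal charges are gone. The aryl group stands directly on N4 on both sides, an atom whose bonds change. Within that group, the cyano group lies on the ring carbon opposite the one bound to N4, and the methoxy group on a ring carbon adjacent to that same carbon.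

Neither the level nor the medium changes: each number is a reaction energy at B3LYP-D3(BJ)/def2-SVP in the gas phase; which member has the lower, that is the more negative, reaction energy is said only for differences above 1.0 kcal/mol; structures are not part of the comparison: reactants and products are those of B3LYP-D3(BJ)/def2-SVP, and so are the harmonic frequencies; either member's reaction energy is a difference between the reactant and the product, each at its lowest located minimum: right-hand side less left-hand side; the conditions behind a free energy are an ideal gas at 1 atm for each molecule, and 298.15 K. The 4-cyanophenyl member has a reaction energy of -49.7 kcal/mol in electronic energy, the 2-methoxyphenyl member one of -44.4 kcal/mol; the difference comes to 5.3 kcal/mol, and the lower value belongs to the 4-cyanophenyl member. In free energy, -46.9 kcal/mol is computed as the reaction energy of the 4-cyanophenyl member, -41.0 kcal/mol as that of the 2-methoxyphenyl member, so that the 4-cyanophenyl member lies 5.9 kcal/mol lower. On paper, the 2-methoxyphenyl member's reaction forwards and the 4-cyanophenyl member's backwards add up to an exchange, whose energy is the 2-methoxyphenyl member's reaction energy less the 4-cyanophenyl member's. Between electronic energy and free energy the shifts in reaction energy are +2.8 kcal/mol for the 4-cyanophenyl member, +3.4 kcal/mol for the 2-methoxyphenyl member; with its sign, the difference is +5.3 kcal/mol before and +5.9 kcal/mol after the change, 0.6 kcal/mol apart. The count for this class covers 122 pairs built from 78 reactions: this change of the kind of energy shifts a reaction energy by 2.7 kcal/mol and the difference within a pair by 0.3 kcal/mol, median sizes; in eight pairs out of ten the difference changes by at most 0.9 kcal/mol; a lower member can be named in electronic energy in 107 pairs: in free energy the same member is lower in 100, the other in none, and the call is too close in 7; this pair is part of that count. Looking ahead to the next pair of this class, the difference in electronic energy serves as the estimate in free energy, to within 0.9 kcal/mol eight times out of ten; the ranking is kept in 100 of 107 ranked pairs; one reaction energy alone shifts by 2.7 kcal/mol in the median, at least double the 0.3 kcal/mol of a difference; the counts compare one setting with the other and give no verdict on the harmonic treatment. This pair's own difference changes by 0.6 kcal/mol between the two settings, within the rule's 0.9 kcal/mol; and the 4-cyanophenyl member keeps the lower reaction energy from electronic energy to free energy.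

How often such an estimate holds was counted on some computed cases of the class; for further cases it may hold less often.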